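Drawn with its reacting atoms labelled, the step is `CO/[C:1](=[CH:9]\CCC[CH:2]=[CH2:3])[CH:4]=[CH2:5]>>CO[C:1]1=[CH:4][CH2:5][CH2:3][C@@H:2]2CCC[C@@H:9]21`. A methoxy group stands on C1, and C1 is bonded to both C9 and C4. Double bonds join C1 to C9 and C4 to C5, and the single bond C1-C4 links these two units. C5 is a terminal methylene carbon. C9 carries one hydrogen and a chain of three methylene groups. That chain ends at C2, which carries one hydrogen and is double-bonded to the terminal methylene carbon C3. Reading across the arrow, two bonds form: C9-C2 and C5-C3. C1-C4 rises to a double bond. C9-C1 drops to a single bond, C4-C5 drops to a single bond, and C2-C3 drops to a single bond. The methoxy group stays on C1, which now belongs to the new double bond. The product has a six-membered ring fused to a five-membered ring. The step drawn here, read from left to right, is an intramolecular Diels-Alder reaction.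

The saddle point and the minima on both sides were optimised at B3LYP-D3(BJ)/def2-SVP, and the saddle point has a cis ring fusion. What remains open here is numerical. How high does the saddle point stand above the reactant? What energy separates the reactant from the product? And how far do these numbers differ from one level to another?

Unless the sentence names something else, read every energy as electronic energy at B3LYP-D3(BJ)/def2-SVP in the gas phase and every barrier as measured from the reactant at its lowest located minimum. For the optimised structures, the calculation gives a 21.7 kcal/mol barrier at B3LYP-D3(BJ)/def2-SVP in the gas phase, in electronic energy, above the reactant at its lowest located minimum. Across the whole step comes a reaction energy of -39.8 kcal/mol at B3LYP-D3(BJ)/def2-SVP in the gas phase, in electronic energy, between the reactant and the product, each at its lowest located minimum.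

Each further level is a single-point energy on those optimised structures. The first of them brings a new functional and a new basis set. Here the step has a 26.3 kcal/mol barrier at M06-2X/6-311+G(d,p)//B3LYP-D3(BJ)/def2-SVP in the gas phase, in electronic energy, above the reactant at its lowest located minimum. Its two ends are separated by a reaction energy of -40.9 kcal/mol at M06-2X/6-311+G(d,p)//B3LYP-D3(BJ)/def2-SVP in the gas phase, in electronic energy, between the reactant and the product, each at its lowest located minimum. In terms of the shift, from B3LYP-D3(BJ)/def2-SVP to M06-2X/6-311+G(d,p)//B3LYP-D3(BJ)/def2-SVP the barrier, counted from the reactant at its lowest located minimum, rises by 4.6 kcal/mol; both barriers are in electronic energy in the gas phase.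

The next level keeps that functional and changes the basis set. The computed step now has a 27.2 kcal/mol barrier at M06-2X/def2-TZVP//B3LYP-D3(BJ)/def2-SVP in the gas phase, in electronic energy, above the reactant at its lowest located minimum. Its two ends are separated by a reaction energy of -39.4 kcal/mol at M06-2X/def2-TZVP//B3LYP-D3(BJ)/def2-SVP in the gas phase, in electronic energy, between the reactant and the product, each at its lowest located minimum. For this pair of levels, from B3LYP-D3(BJ)/def2-SVP to M06-2X/def2-TZVP//B3LYP-D3(BJ)/def2-SVP the barrier, counted from the reactant at its lowest located minimum, rises by 5.5 kcal/mol; both barriers are in electronic energy in the gas phase.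

The final level keeps this basis set and changes the functional. On the saddle point it yields a 28.8 kcal/mol barrier at ωB97X-D/def2-TZVP//B3LYP-D3(BJ)/def2-SVP in the gas phase, in electronic energy, above the reactant at its lowest located minimum. For the two ends of the step it yields a reaction energy of -41.8 kcal/mol at ωB97X-D/def2-TZVP//B3LYP-D3(BJ)/def2-SVP in the gas phase, in electronic energy, between the reactant and the product, each at its lowest located minimum. From B3LYP-D3(BJ)/def2-SVP to ωB97X-D/def2-TZVP//B3LYP-D3(BJ)/def2-SVP the barrier, counted from the reactant at its lowest located minimum, rises by 7.1 kcal/mol; both barriers are in electronic energy in the gas phase.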